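`c1(ccc(cc1)NC(=O)Nc1ccc(c(c1)C(=O)N(C[CH:4]=[CH2:9])c1[c:7]nn(Cc2ccc(cc2)OC)c1N)C)C(F)(F)F`

C4-C7 and C9-C4 are the two bonds we put on the board, in this step as drawn: `c1(ccc(cc1)NC(=O)Nc1ccc(c(c1)C(=O)N(C[CH:4]=[CH2:9])c1[c:7]nn(Cc2ccc(cc2)OC)c1N)C)C(F)(F)F>>c1cc(Cn2c(c3[c:7](n2)[C@@H:4](CN3C(=O)c2cc(ccc2C)NC(Nc2ccc(C(F)(F)F)cc2)=O)[CH2:9])N)ccc1OC`. C4-C7 forms and C9-C4 falls to a single bond; no bond breaks as drawn. Read left to right, the step is a five-membered ring closure by an aryl radical on an allyl group.

What sits around these atoms? C7 is a ring carbon with an unpaired electron, flanked by a ring nitrogen and by the ring carbon that carries the amide nitrogen. That amide nitrogen bears the allyl group, whose methylene links it to C4. C4 is the inner alkene carbon and C9 is the terminal methylene. The remaining ring atoms carry an amino group and a methoxybenzyl group, and neither of these stands on a reacting atom. In the product the unpaired electron sits on C9, a methylene bonded to C4 in the new ring.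

So we have questions for the board. How close are C4 and C7 in the transition state? How far has C9-C4 stretched there, and how large is the barrier? We begin with the alkene in the reactant, which has C9-C4 measuring 1.32 Å at the reactant end. The transition state has C4-C7 at 2.17 Å in the transition structure, alongside C9-C4 measuring 1.36 Å at the saddle point. The product has a C4-C7 separation of 1.51 Å at the path's product end, alongside C9-C4 measuring 1.48 Å in the path's last minimum.

Energies come next, in the setting: gas-phase free energy (298 K and 1 atm, low modes after Grimme), with barriers measured from the reactant-side minimum. The neural network potential OrbMol v2 produced both geometries and energies. For this ring closure we find a barrier that comes to 15.3 kcal/mol. The balance of the step is a -16.0 kcal/mol reaction energy from the first minimum to the last. One initial conformer stands behind the barrier. The potential mimics ωB97M-V in def2-TZVPD.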